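`CC(C)=[C:9]=[O:2].N/[CH:8]=[N:4]/[H]`

Six atoms make up the ring of reacting atoms at the saddle point: C9, O2, H4, N4, C8 and H8. The two molecules that meet are `CC(C)=C=O`, labelled `CC(C)=[C:9]=[O:2]`, and `[H]/N=C/N`, labelled `N/[CH:8]=[N:4]/[H]`. In the first, C9 stands between a carbon that bears two methyl groups and the oxygen O2, with a double bond to each. In the second, C8 carries an amino group and the hydrogen H8 and is doubly bonded to N4, which carries H4. Both hydrogens change partners in the same step. C9-H8 forms and O2-H4 forms, while C8-H8 breaks and N4-H4 breaks. The bond C9-O2 drops to a single bond. Between C8 and N4 the drawn double bond of the starting molecule is a triple bond in the product. What leaves the ring is `CC(C)=[CH:9][OH:2]`, which keeps its carbon-carbon double bond and now has a hydroxyl group on C9, and `N#CN`, in which the amino group stands on a cyano carbon.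

Two bonds to hydrogen are given up and two are made, so the structures alone leave the energies open. How high is the saddle point above the two free molecules, and where do the products lie against them? How far does the answer depend on the level that is asked? For every energy that follows, the level is B3LYP-D3(BJ)/def2-SVP in the gas phase and the energies are given in electronic energy, unless something else is named; a barrier is counted from the separated molecules. The geometries were optimised at B3LYP-D3(BJ)/def2-SVP, and every other level is a single point on them. With its own geometries, the calculation finds a barrier in electronic energy above the separated molecules at B3LYP-D3(BJ)/def2-SVP in the gas phase that comes to 29.9 kcal/mol. For the products against the starting molecules it returns a 4.3 kcal/mol reaction energy in electronic energy between the separate, relaxed molecules of the two sides at B3LYP-D3(BJ)/def2-SVP in the gas phase.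

Next comes the level of the same name without the dispersion term, which yields a barrier in electronic energy above the separated molecules at B3LYP/def2-SVP//B3LYP-D3(BJ)/def2-SVP in the gas phase that comes to 34.1 kcal/mol. Set against the level of the geometries, going from B3LYP-D3(BJ)/def2-SVP to B3LYP/def2-SVP//B3LYP-D3(BJ)/def2-SVP, in electronic energy in the gas phase, raises the barrier, counted from the separated molecules, by 4.2 kcal/mol. The two sides are separated here by a 4.6 kcal/mol reaction energy in electronic energy between the separate, relaxed molecules of the two sides at B3LYP/def2-SVP//B3LYP-D3(BJ)/def2-SVP in the gas phase.

The remaining level differs in both parts of its name, and the computed result is a barrier in electronic energy above the separated molecules at M06-2X/def2-TZVP//B3LYP-D3(BJ)/def2-SVP in the gas phase that comes to 39.2 kcal/mol. The balance of the two sides is a 0.2 kcal/mol reaction energy in electronic energy between the separate, relaxed molecules of the two sides at M06-2X/def2-TZVP//B3LYP-D3(BJ)/def2-SVP in the gas phase. As for the barrier, going from B3LYP-D3(BJ)/def2-SVP to M06-2X/def2-TZVP//B3LYP-D3(BJ)/def2-SVP, in electronic energy in the gas phase, raises the barrier, counted from the separated molecules, by 9.3 kcal/mol.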